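Look at the two structures with me, and begin where the forecaster began. The forecaster thought at once of a dipole meeting an alkene in a single ring-closing event. Before we follow that thought, let us fix the names: partner A is `[CH:3]#[N+:8][CH2-:5]`, which bears C3, C5 and N8, and partner B is `CO/[CH:6]=[CH:2]/C#N`, which bears C2 and C6. The whole change, with the labels you will need, is `[CH:3]#[N+:8][CH2-:5].CO/[CH:6]=[CH:2]/C#N>>CO[C@H:6]1[CH2:5][N:8]=[CH:3][C@@H:2]1C#N`. What must happen on the page? C3-C2 forms and C5-C6 forms, and the product `CO[C@H]1CN=C[C@@H]1C#N` carries a five-membered ring with the methoxy group and the cyano group on neighbouring ring carbons.

Now the reasoning. The forecaster reasoned that the three-atom partner would act as a strong nucleophile and would push electron density into the alkene. It reasoned, probably mistakenly, that the carbanionic methylene end should be the most nucleophilic atom of that partner; in a nitrile ylide like this one, that is usually the other carbon, C3. The forecaster judged the alkene carbon remote from the cyano group to be the electrophilic one, so the bond between this carbon and the methylene end was expected to be the tighter contact at the saddle point. The other new bond, to the carbon that bears the cyano group, should then be the more stretched of the pair. The forecaster argued that the methoxy group would feed electron density into the alkene and would blunt its electrophilic character, so the barrier should be pushed up somewhat. Even so, the forecaster assumed a highly reactive dipole and a narrow separation between the donating and accepting orbitals. From that it expected a climb of no great height from the complex of the two molecules. It also expected a saddle point that comes early, with both new bonds still long.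

So much for what can be said from the drawing alone. What does the optimised saddle point look like? Take the bond to the cyano-bearing carbon: the structure has C3-C2 at 2.41 Å at the transition state. On that distance, the forecast of 2.55 Å for C3-C2 came out 0.14 Å too long, which counts as a hit. And the bond from the methylene end? There the geometry shows C5-C6 at 2.37 Å. The forecast of 2.25 Å for C5-C6 came out 0.12 Å too short, which counts as a hit. For a sense of where these distances are heading, the ring once closed has C3-C2 at 1.53 Å at the product end of the path and C5-C6 at 1.55 Å.

Lengths are one way of asking how far the bonds have come; bond orders are another. A word on definitions: the charges are IAO charges and the bond orders are of Wiberg's kind, in the IAO basis, at B3LYP-D3(BJ)/def2-SVP. In these terms C3-C2 has covered 23% of the way to its product bond order at the transition state, and C5-C6 has covered 30% of the way to its product bond order. If you want one figure for the pair, on average the two forming bonds stand at 27% of their change in bond order. The alkene bond itself is found with a C2-C6 bond order of 1.48. Where does that place the saddle point along the path? The blind forecast that the transition state would be early holds: this is an early transition state.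

Which way does the charge go? In the calculation partner A has given up 0.13 e of charge at the transition state. The orbital energies can be set beside this: the gap from the HOMO of partner A to the LUMO of partner B at B3LYP-D3(BJ)/def2-SVP, 4.7 eV, is smaller than the gap from the HOMO of partner B to the LUMO of partner A at B3LYP-D3(BJ)/def2-SVP, 6.4 eV.

That leaves the height of the climb, and you need the convention before the number: what follows is enthalpy at ωB97M-V/def2-TZVP on geometries from B3LYP-D3(BJ)/def2-SVP in the gas phase wherever nothing else is named, with each barrier counted from the complex of the two partners. You can take the climb apart at the level of the geometries, where the 13.8 kcal/mol of electronic energy to distort partner A, the 8.2 kcal/mol of electronic energy to distort partner B and the electronic interaction energy of -14.6 kcal/mol between them add up to the barrier of 7.4 kcal/mol in electronic energy above the separated molecules at B3LYP-D3(BJ)/def2-SVP in the gas phase. How much does the closing of the ring give back? The two ends of the path are separated by a reaction energy of -59.8 kcal/mol in enthalpy between the minima at the two ends of the path at ωB97M-V/def2-TZVP//B3LYP-D3(BJ)/def2-SVP in the gas phase. Finally, the quantity that was asked for comes out as a barrier of 13.5 kcal/mol in enthalpy above the complex of the two partners at ωB97M-V/def2-TZVP//B3LYP-D3(BJ)/def2-SVP in the gas phase. As for the height, the blind forecast of 9.0 kcal/mol for the barrier in enthalpy above the complex of the two partners at ωB97M-V/def2-TZVP//B3LYP-D3(BJ)/def2-SVP in the gas phase came out 4.5 kcal/mol too low.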